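`[C-:1]#[O+:7].[H]/N=[CH:2]/[NH:9]C`

C1-C2, N9-C1, N9-C2 and C1-O7 are the bonds to deal with in this reaction: `[C-:1]#[O+:7].[H]/N=[CH:2]/[NH:9]C>>[H]/N=[CH:2]/[C:1](=[O:7])[NH:9]C`. A carbon-carbon bond forms, a carbon-nitrogen bond forms, a carbon-nitrogen bond breaks and a carbon-oxygen triple bond becomes a double bond: this step and the other members of its class, steps that start from two molecules, taken from a public data set and computed anew, share this pattern of bonds. For the class it counts which bonds change and which of them share an atom, nothing else in the molecules; no member has more than 10 non-hydrogen atoms.

One of the two molecules is carbon monoxide, `[C-:1]#[O+:7]`. C1 carries the formal negative charge, O7 carries the formal positive one, and the two atoms are bonded to each other and to nothing else. The other molecule is a formamidine, `[H]/N=[CH:2]/[NH:9]C`, with four non-hydrogen atoms. Its central carbon, C2, bears one hydrogen, a double bond to an unlabelled imine nitrogen with a hydrogen of its own, and a single bond to N9. N9 carries one hydrogen and a methyl group. Both nitrogens of the formamidine sit on C2, so C2 is the atom that has to give up a carbon-nitrogen bond. The step puts C1 between C2 and N9: C1-C2 forms, N9-C1 forms, N9-C2 breaks, and C1-O7 drops to a double bond. At the saddle point, C1, C2 and N9 make up a ring of three atoms, and O7 lies outside it. In the product, `[H]/N=[CH:2]/[C:1](=[O:7])[NH:9]C`, C1 is a carbonyl carbon bonded to O7, C2 and N9, with a formal charge on neither C1 nor O7. N9 is now an amide nitrogen, and C2 now bears one nitrogen and one carbon where the formamidine gave it two nitrogens.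

In this class two molecules meet at the saddle point; its barriers here are measured from the separated molecules, at B3LYP-D3(BJ)/def2-SVP, on that level's own geometries and harmonic frequencies, each gas ideal at 1 atm, 298.15 K. To the electronic barrier are added the changes in zero-point energy and thermal enthalpy and the entropy term, which is minus the temperature times the change in entropy. For this step the calculation gives 69.0 kcal/mol in electronic energy and 79.5 kcal/mol in free energy: its correction is +10.5 kcal/mol. At the saddle point the two partners travel and tumble as one body; the free motion that is lost shows in the entropy term, +11.5 kcal/mol by itself. +10.5 kcal/mol is the median correction over 66 of the class's steps, and +9.5 kcal/mol to +11.4 kcal/mol holds four in five of them; the step told here lies inside that range. An estimate for a further step of the class: its electronic barrier and 10.5 kcal/mol on top, give or take 1.0 kcal/mol; at least four counted steps in five bear that out. On this step the rule predicts 79.5 kcal/mol, the calculation finds 79.5 kcal/mol, 0.0 kcal/mol away, inside the margin. With the geometries unchanged, a better level, ωB97M-V/def2-TZVP, gives this step an electronic barrier of 76.6 kcal/mol.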